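Let us begin with the ring in which the bonds change, the ring of six reacting atoms at the saddle point of `CCO[C:6](=[CH2:9])[CH2:8][O:7][C:3](C)=[S:5]>>CCO[C:6]([CH2:9][S:5][C:3](C)=[O:7])=[CH2:8]`. Going round it on the board, we pass S5, C3, O7, C8, C6 and C9, and at the saddle point this ring is a chair. In the reactant, C3 carries a methyl group, is double-bonded to S5 and single-bonded to O7. O7 is tied through C8 to C6, and C6 carries the ethoxy group and the double bond to C9. In the product, S5 is bonded to C9, O7 is double-bonded to C3, and the double bond at C6 runs to C8. So S5-C9 forms and O7-C8 breaks. C3-O7 rises to a double bond, and S5-C3 drops to a single bond. C8-C6 rises to a double bond, and C6-C9 drops to a single bond. The ethoxy and methyl groups stay where they are.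

As drawn, from left to right, this step is a [3,3] rearrangement of an O-allylic thiono compound to the S-allylic thiolo compound, drawn as one step.

The saddle point and the minima on both sides are optimised at B3LYP-D3(BJ)/def2-SVP in gas phase, and we keep those structures throughout; every other level here is a single point on them. How high does the saddle point lie above the reactant? What does each of the other levels do to that barrier? And what becomes of the reaction energy? For the energies from here on, unless the sentence names something else, read every energy as electronic energy at B3LYP-D3(BJ)/def2-SVP in the gas phase and every barrier as measured from the reactant at its lowest located minimum.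

We take the shifts first. We begin with the level that shares its basis set with the geometry's own, and with B3LYP-D3(BJ)/def2-SVP as the reference, PBE0-D3(BJ)/def2-SVP//B3LYP-D3(BJ)/def2-SVP gives a barrier, counted from the reactant at its lowest located minimum, that is 3.9 kcal/mol higher, in electronic energy in the gas phase. Changing functional and basis set both, with B3LYP-D3(BJ)/def2-SVP as the reference, M06-2X/6-31G(d)//B3LYP-D3(BJ)/def2-SVP gives a barrier, counted from the reactant at its lowest located minimum, that is 8.3 kcal/mol higher, in electronic energy in the gas phase. Changing both again, with B3LYP-D3(BJ)/def2-SVP as the reference, ωB97X-D/def2-TZVP//B3LYP-D3(BJ)/def2-SVP gives a barrier, counted from the reactant at its lowest located minimum, that is 6.5 kcal/mol higher, in electronic energy in the gas phase.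

Now the barriers themselves, in the same order, opening with the geometry's own level. The step has a barrier that comes to 33.5 kcal/mol above the reactant at its lowest located minimum, in electronic energy at B3LYP-D3(BJ)/def2-SVP in the gas phase. Then comes a barrier that comes to 37.4 kcal/mol above the reactant at its lowest located minimum, in electronic energy at PBE0-D3(BJ)/def2-SVP//B3LYP-D3(BJ)/def2-SVP in the gas phase. On the board next goes a barrier that comes to 41.8 kcal/mol above the reactant at its lowest located minimum, in electronic energy at M06-2X/6-31G(d)//B3LYP-D3(BJ)/def2-SVP in the gas phase. The row closes with a barrier that comes to 40.0 kcal/mol above the reactant at its lowest located minimum, in electronic energy at ωB97X-D/def2-TZVP//B3LYP-D3(BJ)/def2-SVP in the gas phase.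

We turn to the two minima, and to the reaction energies in that same order of levels. We open this row with a reaction energy that comes to -12.6 kcal/mol between the reactant and the product, each at its lowest located minimum, in electronic energy at B3LYP-D3(BJ)/def2-SVP in the gas phase. Then comes a reaction energy that comes to -12.5 kcal/mol between the reactant and the product, each at its lowest located minimum, in electronic energy at PBE0-D3(BJ)/def2-SVP//B3LYP-D3(BJ)/def2-SVP in the gas phase. On the board next goes a reaction energy that comes to -10.1 kcal/mol between the reactant and the product, each at its lowest located minimum, in electronic energy at M06-2X/6-31G(d)//B3LYP-D3(BJ)/def2-SVP in the gas phase. The row closes with a reaction energy that comes to -14.3 kcal/mol between the reactant and the product, each at its lowest located minimum, in electronic energy at ωB97X-D/def2-TZVP//B3LYP-D3(BJ)/def2-SVP in the gas phase.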